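Let us start with what is drawn in `CCOC(=O)/[CH:5]=[CH:6]/[CH2:3][O:9][C:4](C)=[CH2:8]`. O9 links the allylic methylene C3 to the enol carbon C4, which carries a methyl group and the terminal methylene C8. On the other side, C5 bears the ethyl ester group and is doubly bonded to C6. In the step C8-C5 forms and O9-C3 breaks. C4-O9 rises to a double bond, and so does C3-C6. C8-C4 drops to a single bond, and C6-C5 does likewise. The reacting atoms form a ring of six atoms at the transition state, a chair, and we arrive at `CCOC(=O)[C@H:5]([CH2:8][C:4](C)=[O:9])[CH:6]=[CH2:3]`.

What would one say from the structures alone? The forecaster reasoned that the methyl group on C4 should ease the breaking of the carbon-oxygen bond and should make the product carbonyl more stable. It reasoned that the ester on C5 would stabilise developing charge at the bond-forming end, so that the barrier should sit below that of an unsubstituted parent. The forecaster thought that the lost conjugation between ester and double bond would cost some driving force, but that the gain of a ketone carbonyl should keep the reaction strongly downhill.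

Now we need a convention: energies are given in electronic energy at ωB97M-V/def2-TZVP//B3LYP-D3(BJ)/def2-SVP in the gas phase, unless something else is named, and a barrier is counted from the reactant at its lowest located minimum. For the reaction energy, the calculation gives a reaction energy of -18.4 kcal/mol in electronic energy between the separate, relaxed molecules of the two sides at ωB97M-V/def2-TZVP//B3LYP-D3(BJ)/def2-SVP in the gas phase. The blind forecast of -19.0 kcal/mol for the reaction energy in electronic energy between the separate, relaxed molecules of the two sides at ωB97M-V/def2-TZVP//B3LYP-D3(BJ)/def2-SVP in the gas phase was 0.6 kcal/mol too low, which counts as a hit. For the climb to the saddle point we write down a 33.7 kcal/mol barrier in electronic energy above the reactant at its lowest located minimum at ωB97M-V/def2-TZVP//B3LYP-D3(BJ)/def2-SVP in the gas phase. On that height, the blind forecast of 27.0 kcal/mol for the barrier in electronic energy above the reactant at its lowest located minimum at ωB97M-V/def2-TZVP//B3LYP-D3(BJ)/def2-SVP in the gas phase was 6.7 kcal/mol too low.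

The same saddle point carries other numbers. Counting from another starting point, we find a 28.6 kcal/mol barrier in electronic energy above the minimum at the reactant end of the path at ωB97M-V/def2-TZVP//B3LYP-D3(BJ)/def2-SVP in the gas phase. Then we change the level: keeping the structures of the saddle point and of the minima on both sides as B3LYP-D3(BJ)/def2-SVP gave them, the barrier in electronic energy above the reactant at its lowest located minimum in the gas phase is 28.0 kcal/mol at B3LYP-D3(BJ)/def2-SVP, 26.0 kcal/mol at B3LYP-D3(BJ)/6-31G(d), 33.9 kcal/mol at M06-2X/6-31G(d), 31.1 kcal/mol at PBE0-D3(BJ)/def2-SVP and 33.7 kcal/mol at ωB97M-V/def2-TZVP. Against the geometry's own level, in electronic energy in the gas phase, the change from B3LYP-D3(BJ)/def2-SVP to B3LYP-D3(BJ)/6-31G(d)//B3LYP-D3(BJ)/def2-SVP lowers the barrier, counted from the reactant at its lowest located minimum, by 2.0 kcal/mol. Next, in electronic energy in the gas phase, the change from B3LYP-D3(BJ)/def2-SVP to PBE0-D3(BJ)/def2-SVP//B3LYP-D3(BJ)/def2-SVP raises the barrier, counted from the reactant at its lowest located minimum, by 3.1 kcal/mol. Finally, in electronic energy in the gas phase, the change from B3LYP-D3(BJ)/def2-SVP to M06-2X/6-31G(d)//B3LYP-D3(BJ)/def2-SVP raises the barrier, counted from the reactant at its lowest located minimum, by 5.9 kcal/mol.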